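Let us begin with what the forecaster could see and what it could not. It saw the structures, the bonds that change, the level of theory and the medium, and it saw no number from the calculation. So we put on the board just what it had in front of it: `C[C:7](=[O:5])[C:10](C(F)(F)F)=[C:1]=[O:3].CO[C:6]#[CH:2]>>CO[c:6]1[o:5][c:7](C)[c:10](C(F)(F)F)[c:1](=[O:3])[cH:2]1`.

As drawn, from left to right, this step is a [4+2] cycloaddition of an alpha-oxoketene with an alkyne to a 4H-pyran-4-one.

Partner A is `C[C:7](=[O:5])[C:10](=[C:1]=[O:3])C(F)(F)F`, which bears C1, O3, O5, C7 and C10, and partner B is `[CH:2]#[C:6]OC`, which bears C2 and C6.

Let us read the drawing slowly. In partner A, C7 bears the methyl group and the carbonyl oxygen O5, C10 bears the trifluoromethyl group, and C1 sits between C10 and O3. In partner B, C6 bears the methoxy group and C2 is the terminal carbon. Two bonds form, O5-C6 and C1-C2. The product as drawn holds a six-membered ring with a ketone on it.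

The forecaster reasoned that C1 should be the most electrophilic site of partner A. It thought that the trifluoromethyl group and the conjugated carbonyl would sharpen that site further. It argued that the methoxy group should make C2 the nucleophilic end of partner B. From this the forecaster expected a fairly developed partial bond between C1 and C2 at the transition state. It expected O5-C6 to be long and weak at that point. The forecaster judged that the barrier should be low, since the two partners should be well matched in polarity. It expected little distortion of partner A and only modest bending of the alkyne. The forecaster concluded that the transition state should lie early.

Now we leave the forecast and go to the calculation. The saddle point it locates has a single imaginary frequency of 242i cm-1. We take the carbon end of the new ring. The optimised structure has C1-C2 measuring 2.12 Å at the transition state.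

The forecast of 2.15 Å for C1-C2 is 0.03 Å longer than the calculated value and counts as a hit.

Then we move over to the oxygen end, where we find O5-C6 measuring 2.62 Å.

The forecast of 2.75 Å for O5-C6 is 0.13 Å longer than the calculated value and counts as a hit.

What does the motion across the saddle look like? C1-C2 makes up 94% of the stretching of the two forming bonds in the imaginary mode, and O5-C6 makes up 6% of the stretching of the two forming bonds in the imaginary mode.

We turn from distances to electrons, and bond orders are Wiberg bond orders in the IAO basis and charges are IAO charges, at B3LYP-D3(BJ)/def2-SVP. The two new bonds stand at a bond order of 0.30 for C1-C2 at the transition state and a bond order of 0.03 for O5-C6. Along the backbone of partner A we read a bond order of 1.71 for O5-C7, a bond order of 1.12 for C7-C10 and a bond order of 1.40 for C10-C1. Out on the ketene oxygen we have a bond order of 2.00 for C1-O3, and in partner B we have a bond order of 2.40 for C6-C2. How far have the new bonds come? C1-C2 has covered 27% of the way to its product bond order, and O5-C6 has covered 2% of the way to its product bond order. The two forming bonds have made 15% of their change in bond order on average.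

The blind forecast that the transition state would be early holds: the saddle point is early.

As for the shape of the path, along the path the bonds change in one stage.

Let us look at the frontier orbitals of the separate partners, with the HOMO of partner B at -6.6 eV at B3LYP-D3(BJ)/def2-SVP and the LUMO of partner A at -2.3 eV at B3LYP-D3(BJ)/def2-SVP. The gap from the HOMO of partner B to the LUMO of partner A at B3LYP-D3(BJ)/def2-SVP, 4.4 eV, is smaller than the gap from the HOMO of partner A to the LUMO of partner B at B3LYP-D3(BJ)/def2-SVP, 8.9 eV. Turning to charge, partner A has taken up 0.24 e of charge at the transition state, and partner B has given up 0.24 e of charge at the transition state.

The energies come last on our board. What follows is electronic energy at ωB97M-V/def2-TZVP on geometries from B3LYP-D3(BJ)/def2-SVP in the gas phase wherever nothing else is named, with each barrier counted from the separated molecules. The whole step comes to a -68.0 kcal/mol reaction energy in electronic energy between the separate, relaxed molecules of the two sides at ωB97M-V/def2-TZVP//B3LYP-D3(BJ)/def2-SVP in the gas phase. The 16.3 kcal/mol of electronic energy to distort partner A, the 5.1 kcal/mol of electronic energy to distort partner B and the electronic interaction energy of -18.5 kcal/mol between them add up to the barrier of 2.9 kcal/mol in electronic energy above the separated molecules at B3LYP-D3(BJ)/def2-SVP in the gas phase. At this level, the distortion of partner A is larger than the forecaster expected. For the height of the climb on our main energy scale, the calculation arrives at a 9.4 kcal/mol barrier in electronic energy above the separated molecules at ωB97M-V/def2-TZVP//B3LYP-D3(BJ)/def2-SVP in the gas phase.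

The blind forecast of 9.0 kcal/mol for the barrier in electronic energy above the separated molecules at ωB97M-V/def2-TZVP//B3LYP-D3(BJ)/def2-SVP in the gas phase lies 0.4 kcal/mol under the calculated value and counts as a hit.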